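`O=c1o[cH:6][cH:9][cH:2][c:7]1Cl.c1coc([C:8]#[CH:4])c1>>O=C1O[C@@H:6]2[CH:9]=[CH:2][C@@:7]1(Cl)[C:8](c1ccco1)=[CH:4]2`

`O=c1o[cH:6][cH:9][cH:2][c:7]1Cl.[CH:8]#[CH:4]>>O=C1O[C@@H:6]2[CH:9]=[CH:2][C@@:7]1(Cl)[CH:8]=[CH:4]2`

Each of the two reactions drawn here, read from left to right, is a Diels-Alder reaction of a 2-pyrone with an alkyne.

One group separates the two reactions: C8 of the alkyne bears a 2-furyl group in the 2-furyl member and a hydrogen atom in the hydrogen member. That group stands directly on an atom that gains a bond. The alkyne of the 2-furyl member is a furan with an ethynyl group on the ring carbon next to the furan oxygen; the alkyne of the hydrogen member is ethyne, with C8 and C4 as its two carbons. C4 bears a hydrogen atom in both members. The other reactant is the same in both: a chlorinated pyrone. This pyrone is a six-membered ring of five carbon atoms and one oxygen atom, with a carbonyl group next to the ring oxygen. Within the ring, C6 is bonded to the ring oxygen, C7 bears the chlorine and is bonded to the carbonyl carbon, and C9 and C2 lie between them. Two bonds form, C7-C8 and C6-C4, and the drawing has no bond that breaks. C7-C2 and C9-C6 each drop to a single bond, C2-C9 rises to a double bond, and the triple bond C8-C4 becomes a double bond. Each product is a bicyclic lactone with C6 and C7 as bridgeheads, joined through C9 and C2, through C4 and C8, and through the ester group.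

The numbers compared are barriers at B3LYP-D3(BJ)/def2-SVP in the gas phase; either member's barrier starts from the separated molecules; at 1.0 kcal/mol or less a gap counts as too close to call; one set of geometries, from B3LYP-D3(BJ)/def2-SVP, serves both kinds of energy, and the harmonic frequencies come from there too; a free energy here means 298.15 K and an ideal gas at 1 atm for every molecule; two freely moving molecules have become one body at the saddle point, which trades translation and rotation for vibration, and the free energy counts this trade where the electronic energy does not. The 2-furyl member comes to a barrier of 13.5 kcal/mol in electronic energy, the hydrogen member to one of 17.9 kcal/mol, a gap of 4.4 kcal/mol with the 2-furyl member as the lower. In free energy, the 2-furyl member has a barrier of 26.9 kcal/mol and the hydrogen member one of 29.5 kcal/mol; between the two lies a gap of 2.6 kcal/mol, the 2-furyl member being the lower. Between electronic energy and free energy the two barriers move by +13.4 kcal/mol (the 2-furyl member) and +11.6 kcal/mol (the hydrogen member): the gap (the hydrogen member's barrier less the 2-furyl member's) goes from +4.4 kcal/mol to +2.6 kcal/mol and so moves by 1.8 kcal/mol. Across 533 counted pairs of 315 reactions in this class, by size, the median move is 13.3 kcal/mol for a barrier and 0.6 kcal/mol for a gap, and eight gaps of ten move by 1.9 kcal/mol or less; among the 344 pairs with a called gap in electronic energy the order is the same in free energy for 265, the other way round for 4 and too close to call for 75; this pair is among those counted. As for a further pair of this class, the gap in electronic energy stands for the gap in free energy, give or take 1.9 kcal/mol in eight cases of ten; against a gap's 0.6 kcal/mol, a barrier's own median move is 13.3 kcal/mol: twice as much or more; none of these numbers says how accurate the harmonic treatment is. Here the gap moves by 1.8 kcal/mol, which is within the allowance of 1.9 kcal/mol; the order of the two holds, with the 2-furyl member the lower in electronic energy as in free energy.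

How often such an estimate holds was counted on some computed cases of the class; for further cases it may hold less often.

With the geometries unchanged, a better level, ωB97M-V/def2-TZVP, gives electronic barriers of 21.4 kcal/mol for the 2-furyl member and 21.9 kcal/mol for the hydrogen member. By those values the two barriers are too close to rank. In free energy, by the same corrections as above, they become 34.8 kcal/mol for the 2-furyl member and 33.5 kcal/mol for the hydrogen member, so there the hydrogen member has the lower barrier, the reverse of the order found above.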